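Student: In what sequence do the bonds change when `CC(N)(O)/C=C\N` rearranges to the cyclopropane `CC1(N)C(N)C1O`, and how high is the climb?

Start with what the drawings show. With labels the step is `C[C:5](N)([OH:6])/[CH:7]=[CH:1]\N>>C[C:5]1(N)[CH:1](N)[CH:7]1[OH:6]`. C5 is a carbon with four different partners: a methyl group, an amino group, the hydroxyl oxygen O6 and the alkene carbon C7. C7 is doubly bonded to C1, and C1 carries the second amino group. In the product the hydroxyl group sits on C7, and C5, C7 and C1 make up a ring of three carbons. Reading the two drawings against each other, C5-O6 breaks, C7-O6 forms and C5-C1 forms, while C7-C1 drops to a single bond. The reacting atoms C5, O6, C7 and C1 form a ring of four atoms at the transition state.

Now to what somebody would expect who had only these drawings. The forecaster reasoned that loosening the bond from C5 to oxygen would put positive character on C5, which the lone pair of the amino group on that carbon could take up. It reasoned that the amino group on C1 would push electron density toward the three-carbon unit, so that the charge should be spread over the two carbons that bear nitrogen. The forecaster pictured the departing oxygen as the nucleophile that would land on the middle carbon, while the two ends would join to close the ring. It therefore expected the old carbon-oxygen bond to stretch ahead of the ring closure, and it expected the path to run in two stages through one transition state. The forecaster thought that such a heterolytic loosening would be costly without a surrounding medium, and that the small ring would add to the cost. It expected the transition state to be central, with the old bond mostly gone and the new ones only starting.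

Two conventions come ahead of the numbers. On the energies, barriers are counted from the minimum at the reactant end of the path; unless something else is named they are given in electronic energy, in the gas phase, at B3LYP-D3(BJ)/def2-SVP. On the bonds, the bond orders are of Wiberg's kind, in the IAO basis and the charges are IAO charges.

Follow the path from the reactant end and look at where the hydroxyl oxygen stands between its two carbons at the top of the profile: at 39% of the stretch of the path in which the bonds change the electronic energy at B3LYP-D3(BJ)/def2-SVP in the gas phase is 63.7 kcal/mol above the minimum at the reactant end of the path, with C5-C1 at 2.46 Å (bond order 0.10), C7-O6 at 1.74 Å (0.50), C5-O6 at 2.29 Å (0.11). This point is the saddle point itself, and the calculation assigns to it a barrier in electronic energy above the minimum at the reactant end of the path at B3LYP-D3(BJ)/def2-SVP in the gas phase that comes to 63.7 kcal/mol. A single-point energy on the same geometry yields a barrier in electronic energy above the minimum at the reactant end of the path at ωB97M-V/def2-TZVP//B3LYP-D3(BJ)/def2-SVP in the gas phase that comes to 66.5 kcal/mol. As for the height, the blind forecast of 55.0 kcal/mol for the barrier in electronic energy above the minimum at the reactant end of the path at B3LYP-D3(BJ)/def2-SVP in the gas phase lies 8.7 kcal/mol under the calculated value. The blind forecast that the transition state would be central holds: judged by how far the bond changes have come, the transition state is central.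

What remains to watch beyond the top is the distance between the two carbons that must close the ring. At the end of the stretch the three-membered ring can be inspected: at 100% of the stretch of the path in which the bonds change the electronic energy at B3LYP-D3(BJ)/def2-SVP in the gas phase is 36.0 kcal/mol above the minimum at the reactant end of the path, with C5-C1 at 1.74 Å (bond order 0.78), C7-O6 at 1.39 Å (0.98), C5-O6 at 2.52 Å (0.02).

The sequence of the old carbon-oxygen bond and the ring closure: the blind forecast that C5-O6 would change before C5-C1 along the path holds: along the path C5-O6 changes before C5-C1. The forecast that the path would run in two stages does not hold: along the path the bonds change in one stage.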